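Which bonds change in the step `C[C@:6]1([CH:4]=O)[CH:3]=[CH:1][CH:5]=[C:2]1c1ccccc1Cl>>C[C:6]1=[C:2](c2ccccc2Cl)[CH:5]=[CH:1][C@@H:3]1[CH:4]=O`, and what does each reacting atom bear on each side of it?

In the reactant, C6 is the one ring carbon with four single bonds: it carries a methyl group and the formyl group, whose carbon is C4, and its two ring neighbours are C3 and C2. C2 carries an ortho-chlorophenyl group and has a double bond to C5. C3 carries one hydrogen and has a double bond to C1. C1 and C5 each carry one hydrogen and are joined by a single bond. The ring runs C6, C3, C1, C5, C2 and has five atoms. C4 carries one hydrogen and a double bond to oxygen. C6 is the stereocentre of the reactant.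

The step drawn here, read from left to right, is a [1,5]-sigmatropic shift of an acyl group around a cyclopentadiene ring.

The bond C4-C6 breaks. The new bond C4-C3 forms. C4 keeps its oxygen and its hydrogen in the same step. The other four bonds that change all lie in the ring: C6-C2 rises to a double bond, C1-C5 rises to a double bond, C3-C1 drops to a single bond, and C5-C2 drops to a single bond. New in the product is a ring carbon C3 with four single bonds, bearing the formyl group and one hydrogen; it is now the stereocentre. C6 bears the methyl group and a double bond to C2, and C2 keeps the ortho-chlorophenyl group.

B3LYP-D3(BJ)/def2-SVP, gas phase, for energies, geometries and harmonic frequencies alike; in this class one molecule passes through the saddle point, and both barriers count from the reactant at its lowest located minimum. Zero-point energy is what a molecule's vibrations keep at absolute zero; a barrier takes in its change from starting point to saddle point. In electronic energy 13.3 kcal/mol, with zero-point energy 12.2 kcal/mol: this reaction's correction comes to -1.1 kcal/mol. Four in five of 145 counted reactions of the class show a correction from -1.5 kcal/mol to -0.8 kcal/mol, median -1.0 kcal/mol. A margin of 0.5 kcal/mol around the electronic barrier less 1.0 kcal/mol took in at least four in five of these reactions: keep it for a further reaction. For this reaction the median correction gives 12.3 kcal/mol, the computed barrier 12.2 kcal/mol: a gap of 0.1 kcal/mol, inside the margin.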